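Looking at this step, how far along its path does the saddle point lie, and does the step stand where the others of its class stand?

Let us take it slowly, and begin with what sits on the reacting atoms in the drawing: `Fc1ccc([C:3]([CH2:1][CH2:5][CH:4]=[CH2:9])=[CH2:8])cc1>>Fc1ccc([C:3](=[CH2:1])[CH2:8][CH2:9][CH:4]=[CH2:5])cc1`. Six carbons take part, and in the reactant they run as a chain: C8, C3, C1, C5, C4, C9. The one substituent on that chain sits on C3: a benzene ring that carries a fluorine para to the ring carbon bonded to C3. We can call it the fluorophenyl group. C8 and C9 are terminal methylene groups. C1 and C5 are the two methylene groups that link the double bonds of the reactant. C4 carries one hydrogen. So C1, C4, C5, C8 and C9 bear nothing but hydrogen, and the fluorophenyl group stands next to C1 and C8.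

The step drawn here, read from left to right, is a Cope rearrangement.

Now let us walk through the bonds. Read the chain as two three-carbon units, C8-C3-C1 and C9-C4-C5. In the reactant these units are joined through C1 and C5, and in the product they are joined through C8 and C9. The new bond C9-C8 forms between the two terminal methylene carbons of the reactant, and C5-C1 breaks. That makes one bond formed and one broken. The double bonds shift as well: C4-C5 rises to a double bond, and C1-C3 rises to a double bond. C9-C4 drops to a single bond, and C3-C8 drops to a single bond.

In the product, C3 still carries the fluorophenyl group, and C1 is now its terminal methylene group. C8 and C9 are now the linking methylene groups, and C4 keeps its one hydrogen, with C5 as the terminal methylene group beside it. Written without labels, the two ends are one and the same structure, `C=CCCC(=C)c1ccc(F)cc1` and `C=CCCC(=C)c1ccc(F)cc1`, and the labels alone tell them apart. At the saddle point the reacting atoms form a ring of six atoms in a chair shape, and C9-C8 and C5-C1 both belong to that ring.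

How far a bond has come means the share that it has made of its change in Wiberg bond order between the path's two ends; energies are electronic, at B3LYP-D3(BJ)/def2-SVP, in the gas phase, counted from the minimum at the reactant end of the path. The step has a barrier of 30.2 kcal/mol and a reaction energy of 0.0 kcal/mol. The saddle point in numbers: C9-C8 1.79 Å (bond order 0.68) and C5-C1 1.81 Å (bond order 0.66). There the two forming and breaking bonds have come 51% of their way on the mean; in its class, 509 steps computed alike, the median is 49% and eight of ten lie between 47% and 53%: this step lies inside that span. These steps split at their median reaction energy, -2.0 kcal/mol: the half with the lower reaction energies has its saddle points at a median of 48%, the other half at 50%: in this class the bonds have come less far at the saddle points of the steps with the lower reaction energies; this step is of the half with the higher reaction energies. Three classes computed alike, in the order of their median reaction energies, each with that median and with the median of how far the bonds have come at its saddle points: 165 steps of the kind a Curtius rearrangement: -47.7 kcal/mol, 35%; 174 steps of the kind a 6 pi electrocyclic ring closure: -22.7 kcal/mol, 40%; this step's own class, 509 steps: -2.0 kcal/mol, 49%. Eight of ten or more of the steps of this step's class keep within 4 points of its median; allow for as much on a next step of the class; less far the lower that next step's reaction energy. At the more reliable ωB97M-V/def2-TZVP the median reaction energy for the Curtius rearrangement would be about -56 kcal/mol in place of -47.7 kcal/mol.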